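Which bonds have to change in `C/[N+:6]([CH2-:10])=[CH:4]/[C:1](C)=[O:3].Br[C:5]#[CH:7]>>C[N:6]1[CH2:10][CH:7]=[C:5](Br)[C@H:4]1[C:1](C)=[O:3]`, and what stands on each side?

Two bonds have to be made, C4-C5 and C10-C7, and the drawing has none that breaks outright. The step drawn here, read from left to right, is a 1,3-dipolar cycloaddition of an azomethine ylide to an alkyne.

Take the left side, with its two molecules. In the ylide `C/[N+:6]([CH2-:10])=[CH:4]/[C:1](C)=[O:3]`, N6 carries the formal positive charge and a methyl group, and C10 is a methylene end with the formal negative charge. C4 is the carbon of the carbon-nitrogen double bond, and it bears one hydrogen and an acetyl group. In the alkyne `Br[C:5]#[CH:7]`, C5 bears the bromine and C7 bears a hydrogen, with a triple bond between them.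

The new bond C4-C5 ties the bromine-bearing carbon of the alkyne to the acetyl-bearing carbon of the ylide. The new bond C10-C7 ties the methylene end to the alkyne carbon that bears the hydrogen. C5-C7 is drawn as a double bond on the right side, and the carbon-nitrogen double bond of the ylide is drawn there as a single bond.

The right side holds one neutral molecule, `CC(=O)[C@@H]1C(Br)=CCN1C`, with a five-membered ring of one nitrogen and four carbons. Its drawing fixes one configuration at the ring carbon that bears the acetyl group.

The class is one in which two molecules become one; each reaction energy is the difference between the separate, relaxed molecules of the two sides: what the product side has, less what the reactant side has; the geometries, the harmonic frequencies and the energies all come from one level, B3LYP-D3(BJ)/def2-SVP in the gas phase; 298.15 K, every species an ideal gas at 1 atm. The electronic reaction energy of this step, -75.0 kcal/mol, becomes -59.7 kcal/mol in free energy: the correction amounts to +15.3 kcal/mol. By itself the entropy term is +12.6 kcal/mol: of two molecules' translation and rotation only one molecule's is left in the product; beside the entropy term stands +2.7 kcal/mol of zero-point energy and thermal enthalpy. Whatever the class, over 22,021 computed steps in which two molecules become one, the largest with 28 non-hydrogen atoms, the median correction is +18.1 kcal/mol, four in five from +16.1 kcal/mol to +19.7 kcal/mol; so a step of no known class is estimated by its electronic reaction energy plus 18.1 kcal/mol, with 2.0 kcal/mol as the margin. That margin comes from the classes counted, most of them cycloadditions, and does not hold for every class: many steps that join two molecules add only about 15 kcal/mol. The 482 steps counted for this class have their median correction at +17.9 kcal/mol, and four in five of the corrections lie between +16.3 kcal/mol and +19.5 kcal/mol; this step lies under that range. To estimate the reaction energy in free energy of a further step of this class, add 17.9 kcal/mol to its electronic reaction energy and allow 1.6 kcal/mol, as far as that range reaches from the median; what the margin covers is the correction's spread, not the error of a reaction energy. The coarser rule, worked on this step, gives -56.9 kcal/mol where the calculation has -59.7 kcal/mol: 2.8 kcal/mol apart, outside the coarser rule's margin of 2.0 kcal/mol. The class's rule, worked likewise: -75.0 kcal/mol plus 17.9 kcal/mol gives -57.1 kcal/mol, 2.6 kcal/mol from the computed -59.7 kcal/mol, outside the class's margin of 1.6 kcal/mol; here the class's rule comes nearer.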